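Read from the structures, the reaction `C=C[C:1]#[N+:4][O-:2].O=C1C=C(Br)C(=O)[CH:8]=[CH:3]1>>C=C[C:1]1=[N:4][O:2][C@@H:3]2C(=O)C=C(Br)C(=O)[C@H:8]12` has a vinyl group on C1 and a carbonyl group next to each of C3 and C8. The step drawn here, read from left to right, is a 1,3-dipolar cycloaddition of a nitrile oxide to an alkene.

The nitrile oxide is `C=C[C:1]#[N+:4][O-:2]`. Its reacting unit consists of C1, N4 and O2, with a triple bond between C1 and N4, a formal positive charge on N4 and a formal negative charge on O2. C1 bears no hydrogen; its one substituent is the vinyl group, whose carbon-carbon double bond is joined directly to C1 and is unchanged in the product as drawn. The alkene is `O=C1[CH:3]=[CH:8]C(=O)C(Br)=C1`, a six-membered carbocycle with two carbonyl groups opposite each other across the ring and two ring double bonds. One of these double bonds bears a bromine atom and stays intact. The other is C8-C3, with one hydrogen on each of its carbons. Each of these two carbons is bonded to a carbonyl carbon, but the two ends differ in their position relative to the halogen: C8 stands two bonds from the bromine-bearing carbon, C3 three bonds from it.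

Two bonds form: C1-C8 joins the nitrile oxide carbon to one alkene carbon, and O2-C3 joins the oxygen to the other. C8-C3 drops to a single bond. C1-N4, triple in the reactant, is drawn as a double bond in the product. The product, `C=C[C:1]1=[N:4][O:2][C@@H:3]2C(=O)C=C(Br)C(=O)[C@H:8]12`, contains a new five-membered ring of C1, N4, O2, C3 and C8, fused to the six-membered carbocycle through C3 and C8. It carries no formal charges, and C3 and C8 are now stereocentres, each still bearing one hydrogen.

Both barriers count from the separated molecules, at B3LYP-D3(BJ)/def2-SVP, with geometries and harmonic frequencies of that level, as ideal gases at 298.15 K and 1 atm each; in this class two molecules meet at the saddle point. A Gibbs free energy of activation adds to the electronic barrier the changes in zero-point energy, thermal enthalpy and, times minus the temperature, entropy. The barrier goes from 4.0 kcal/mol in electronic energy to 17.7 kcal/mol in free energy: by +13.7 kcal/mol. Two molecules become one unit at the saddle point, so free motion turns into vibration: the entropy term alone comes to +13.4 kcal/mol. Four in five of 1,460 counted reactions of the class show a correction from +11.6 kcal/mol to +14.5 kcal/mol, median +13.2 kcal/mol; here it lies inside that range. What to try on a further reaction of the class: add 13.2 kcal/mol, allow a margin of 1.6 kcal/mol; at least four cases in five stayed inside that. Here: 17.2 kcal/mol by the sum, 17.7 kcal/mol by the calculation: 0.5 kcal/mol apart, inside the margin.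

How often such an estimate holds was counted on some computed cases of the class; for further cases it may hold less often.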